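`O=c1o[cH:4][c:8](C(F)(F)F)[cH:9][cH:7]1.FC(F)[C:1]#[CH:3]>>O=C1O[C@H:4]2[C:8](C(F)(F)F)=[CH:9][C@@H:7]1[C:1](C(F)F)=[CH:3]2`

`O=c1o[cH:4][c:8](C(F)(F)F)[cH:9][cH:7]1.CC(C)(C)[C:1]#[CH:3]>>CC(C)(C)[C:1]1=[CH:3][C@H:4]2OC(=O)[C@@H:7]1[CH:9]=[C:8]2C(F)(F)F`

Read from left to right, both reactions drawn here are of one class: each is a Diels-Alder reaction of a 2-pyrone with an alkyne.

The difluoromethyl member and the tert-butyl member differ at one position: C1 of the alkyne carries a difluoromethyl group in the difluoromethyl member and a tert-butyl group in the tert-butyl member. The pyrone is common to the two reactions, a six-membered ring of five carbon atoms and one oxygen atom, with a carbonyl group on a carbon next to that oxygen. Around the ring, C4 stands next to the ring oxygen, C8 bears a trifluoromethyl group, C9 carries a hydrogen, and C7 adjoins the carbonyl carbon. The alkyne is terminal, with C3 as the end that carries a hydrogen. In both reactions two bonds form, C7-C1 and C4-C3, and no bond breaks as drawn. Within the pyrone, C9-C8 rises to a double bond, C7-C9 drops to a single bond and C8-C4 drops to a single bond. C1-C3 drops from a triple to a double bond. The varied group sits directly on C1, an atom that gains a bond. Each product is a bridged bicyclic lactone with C4 and C7 as bridgeheads, joined by three bridges of two atoms each: the ring oxygen with the carbonyl carbon, C8 with C9, and C1 with C3.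

The barriers are given in electronic energy, all of them at B3LYP-D3(BJ)/def2-SVP; each structure is the one optimised in the gas phase, with the solvent model added by a single-point calculation; no lower barrier is named where the two lie within 1.0 kcal/mol; a barrier means, for both members, the height above the separated molecules. In the gas phase one finds a barrier of 15.8 kcal/mol for the difluoromethyl member and of 17.1 kcal/mol for the tert-butyl member, a gap of 1.3 kcal/mol with the difluoromethyl member as the lower. In a conductor-like polarizable continuum model of toluene the calculation gives 16.5 kcal/mol for the difluoromethyl member and 17.5 kcal/mol for the tert-butyl member; the gap, 1.0 kcal/mol, is too close to call. From the gas phase to the conductor-like model of toluene the difluoromethyl member's barrier moves by +0.7 kcal/mol and the tert-butyl member's by +0.4 kcal/mol; the tert-butyl member's barrier less the difluoromethyl member's makes a gap of +1.3 kcal/mol before the change and of +1.0 kcal/mol after, a move of 0.3 kcal/mol. Across 533 counted pairs of 315 reactions in this class, a single barrier moves by a median of 0.7 kcal/mol, the gap of a pair by a median of 0.2 kcal/mol, signs left aside; eight of ten gaps stay within 0.5 kcal/mol; of the 344 pairs whose gap is called in the gas phase, the order in the conductor-like model of toluene is the same in 320, the reverse in none and too close to call in 24; the count takes in this pair too. Turning to a further pair of the class, the gap in the conductor-like model of toluene is usually found within 0.5 kcal/mol of the gap in the gas phase; against a gap's 0.2 kcal/mol, a barrier's own median move is 0.7 kcal/mol: twice as much or more; none of these numbers says how accurate the continuum model is. Worked on this pair: a move of 0.3 kcal/mol, within the allowance of 0.5 kcal/mol; and the order that is called in the gas phase cannot be called in the conductor-like model of toluene.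

How often such an estimate holds was counted on some computed cases of the class; for further cases it may hold less often.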